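The question is which bonds change in the step `COC[C@H](C)[c:5]1[n:3][s:1][c:6](=O)[o:7]1>>COC[C@H](C)[C:5]#[N+:3][S-:1].O=[C:6]=[O:7]` and how high its barrier is.

C5 carries the side chain, a tertiary carbon with a methyl group, a hydrogen and a methoxymethyl group on it, and that carbon is the stereocentre of the molecule. The other neighbours of C5 are N3 and O7, both in the ring. N3 is bonded to S1, and S1 is bonded to C6. C6 is a carbonyl carbon with S1 and O7 as its ring neighbours. The reactant is a five-membered ring made of one sulfur, one nitrogen, one oxygen and two carbons, with one further oxygen outside the ring on the carbonyl group.

The right-hand side holds two molecules, `COC[C@H](C)[C:5]#[N+:3][S-:1]` and `O=[C:6]=[O:7]`. The small one is carbon dioxide, and its atoms are C6, O7 and the carbonyl oxygen. The other one keeps the side chain on C5 and ends in a chain of C5, N3 and S1, drawn with a positive formal charge on N3 and a negative formal charge on S1. The stereocentre is drawn unchanged on both sides, and none of its bonds changes. Two ring bonds must therefore break, C5-O7 and S1-C6, and the ring opens at those two places. C6-O7 rises to a double bond, so C6 ends with two double bonds to oxygen. C5-N3 is drawn as a triple bond in the product. The nitrogen-sulfur link stands in both drawings, and S1 ends with nitrogen as its sole neighbour.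

No structure was relaxed in a solvent: each number there rests on single points at the gas-phase geometries and is set against the gas phase; energies are electronic, at B3LYP-D3(BJ)/def2-SVP, the barrier counted from the minimum at the reactant end of the path; 0.5 kcal/mol or less counts as about the same. For this ring opening the calculation finds a barrier of 31.8 kcal/mol in the gas phase. In acetonitrile the conductor-like model lowers the barrier by 1.6 kcal/mol and SMD lowers it by 2.0 kcal/mol. In toluene the conductor-like model lowers the barrier by 0.8 kcal/mol and SMD lowers it by 1.1 kcal/mol. Of the two solvents in the conductor-like model, acetonitrile gives the lower barrier, by 0.8 kcal/mol. By charge is meant the IAO charge. The labelled atoms are the ring atoms S1, N3, C5, C6 and O7 as drawn, where C5-O7 and S1-C6 break, C6-O7 rises to a double bond and C5-N3 is drawn triple in the product. The labelled atoms bear 0.19 e less charge, whatever its sign, at the transition state than at the reactant end of the path. Take 100 steps computed alike whose labelled atoms bear over 0.10 e less charge, signs aside, at the transition state: acetonitrile in the conductor-like model lowers the barrier in 31 of them, leaves it about the same in 35 and raises it in 34; this step is among the 31 with the lower barrier; in SMD acetonitrile lowers this step's barrier.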